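Here is the problem on our whiteboard: take the step `O[C@@H]1[C@H:8]([OH:7])[C@@H:6]1[CH3:9]>>O[C@H]([CH:8]=[O:7])[CH:6]=[CH2:9].[H][H]`. How high is the barrier above the reactant, and what is the reaction energy? We want both in the following convention. Bond orders (Wiberg, IAO basis) and IAO charges are ours, at B3LYP-D3(BJ)/def2-SVP on the geometries of the data set of Grambow, Pattanaik and Green, as is any energy named at that level. The saddle point and the energies at B97-D3/def2-mSVP are that set's own: enthalpies in the gas phase, each side as the set optimised it, the molecules of a side together as one complex. The set checked that the motion of the imaginary mode fits the bonds that change, and it reports no path followed down from the saddle point.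

We read the structures before anything else. The reactant `[CH3:9][C@H:6]1[C@@H:8]([OH:7])[C@H]1O` is a three-membered carbon ring that bears a methyl group and two hydroxyl groups. The products are `[CH2:9]=[CH:6][C@H](O)[CH:8]=[O:7]` and `[H][H]`. Comparing the two drawings, the ring bond C6-C8 breaks, the methyl bond C9-H9 breaks, the hydroxyl bond O7-H7 breaks, and H9-H7 forms. C9-C6 rises to a double bond and C8-O7 rises to a double bond.

What shape does the saddle point take? The reacting atoms H7, H9, C9, C6, C8 and O7 form a ring of six atoms there. How stretched are the four bonds in that ring? The optimised structure has lengths of 0.91 Å for H9-H7 and 1.50 Å for C9-H9 and 1.94 Å for C6-C8 and 1.38 Å for O7-H7 at the transition state. How far has each changed? On the ring bond and the new bond between the hydrogens: C6-C8 and H9-H7 are about equally far along at the transition state. On the two bonds that give up a hydrogen: at the transition state, O7-H7 and C9-H9 are about equally far along. Across all four, the four forming and breaking bonds have made 56% of their change in bond order on average at the transition state, and this is a central transition state.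

What do the two hydrogens carry as they meet? In the calculation we find 0.35 e on H7 in the reactant and 0.14 e on H9. At the saddle point these become 0.15 e on H7 at the transition state and -0.01 e on H9.

Now, how high is the climb? The data set has a 36.5 kcal/mol barrier above the reactant. What is the balance between the two sides? The same data set reports a reaction energy that comes to 2.1 kcal/mol. For the way back there is a reverse barrier above the products' complex that comes to 34.4 kcal/mol.

The answer: a barrier of 36.5 kcal/mol above the reactant at B97-D3/def2-mSVP; a reaction energy of 2.1 kcal/mol at B97-D3/def2-mSVP.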